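In `C/[N+:6]([O-:8])=[CH:3]/c1cccc(Cl)c1.C[C:7]#[C:4]C(F)(F)F>>C[N:6]1[O:8][C:4](C(F)(F)F)=[C:7](C)[C@H:3]1c1cccc(Cl)c1`, C3 of the left-hand molecule bears a chlorophenyl ring and one hydrogen, N6 bears a methyl group and a formal positive charge, and O8 carries a formal negative charge. On the other partner, C7 bears a methyl group and C4 a trifluoromethyl group. As drawn, from left to right, this step is a 1,3-dipolar cycloaddition of a nitrone to an alkyne. Two bonds form, C3-C7 and O8-C4, so the product as drawn contains a five-membered ring of N6, O8, C4, C7 and C3. C3-N6 drops to a single bond, and C7-C4, drawn triple on the left, is drawn double on the right. At the saddle point, the reacting atoms form a ring of five atoms.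

That saddle point and the minima on both sides were optimised at B3LYP-D3(BJ)/def2-SVP, and each further level is a single point on those geometries. How high is the barrier on these structures? How far does the number differ from one level to another, and what becomes of the reaction energy? What follows is electronic energy at B3LYP-D3(BJ)/def2-SVP in the gas phase, with each barrier counted from the separated molecules, wherever nothing else is named. For this step, the calculation finds a 9.1 kcal/mol barrier in electronic energy above the separated molecules at B3LYP-D3(BJ)/def2-SVP in the gas phase. Between the two sides of the reaction there is a reaction energy that comes to -43.8 kcal/mol in electronic energy between the separate, relaxed molecules of the two sides at B3LYP-D3(BJ)/def2-SVP in the gas phase.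

The dispersion term is the first thing to take away. At B3LYP-D3(BJ)/def2-SVP, in electronic energy, the D3(BJ) dispersion term lowers the barrier, counted from the separated molecules, by 9.9 kcal/mol. The corresponding single point yields a 19.0 kcal/mol barrier in electronic energy above the separated molecules at B3LYP/def2-SVP//B3LYP-D3(BJ)/def2-SVP in the gas phase. For the two sides, the same single point has a reaction energy that comes to -35.1 kcal/mol in electronic energy between the separate, relaxed molecules of the two sides at B3LYP/def2-SVP//B3LYP-D3(BJ)/def2-SVP in the gas phase.

The next level is also free of the dispersion term, and it uses another basis set. Its single point yields an 18.4 kcal/mol barrier in electronic energy above the separated molecules at B3LYP/6-31G(d)//B3LYP-D3(BJ)/def2-SVP in the gas phase. The two sides are separated by a reaction energy that comes to -36.4 kcal/mol in electronic energy between the separate, relaxed molecules of the two sides at B3LYP/6-31G(d)//B3LYP-D3(BJ)/def2-SVP in the gas phase. Set against the level of the geometry, in electronic energy in the gas phase, the change from B3LYP-D3(BJ)/def2-SVP to B3LYP/6-31G(d)//B3LYP-D3(BJ)/def2-SVP raises the barrier, counted from the separated molecules, by 9.3 kcal/mol.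

The dispersion term returns in the following level, now with a third basis set. There the step has a 14.7 kcal/mol barrier in electronic energy above the separated molecules at B3LYP-D3(BJ)/def2-TZVP//B3LYP-D3(BJ)/def2-SVP in the gas phase. Its two sides show a reaction energy that comes to -35.9 kcal/mol in electronic energy between the separate, relaxed molecules of the two sides at B3LYP-D3(BJ)/def2-TZVP//B3LYP-D3(BJ)/def2-SVP in the gas phase. In electronic energy in the gas phase, the change from B3LYP-D3(BJ)/def2-SVP to B3LYP-D3(BJ)/def2-TZVP//B3LYP-D3(BJ)/def2-SVP raises the barrier, counted from the separated molecules, by 5.6 kcal/mol.

Two levels remain, each built on another functional. The first of them assigns the step a 12.5 kcal/mol barrier in electronic energy above the separated molecules at M06-2X/6-311+G(d,p)//B3LYP-D3(BJ)/def2-SVP in the gas phase. Its value for the two sides is a reaction energy that comes to -45.1 kcal/mol in electronic energy between the separate, relaxed molecules of the two sides at M06-2X/6-311+G(d,p)//B3LYP-D3(BJ)/def2-SVP in the gas phase. In electronic energy in the gas phase, the change from B3LYP-D3(BJ)/def2-SVP to M06-2X/6-311+G(d,p)//B3LYP-D3(BJ)/def2-SVP raises the barrier, counted from the separated molecules, by 3.4 kcal/mol.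

The last single point assigns the step a 7.8 kcal/mol barrier in electronic energy above the separated molecules at PBE0-D3(BJ)/def2-SVP//B3LYP-D3(BJ)/def2-SVP in the gas phase. For the two sides it has a reaction energy that comes to -51.1 kcal/mol in electronic energy between the separate, relaxed molecules of the two sides at PBE0-D3(BJ)/def2-SVP//B3LYP-D3(BJ)/def2-SVP in the gas phase. In electronic energy in the gas phase, the change from B3LYP-D3(BJ)/def2-SVP to PBE0-D3(BJ)/def2-SVP//B3LYP-D3(BJ)/def2-SVP lowers the barrier, counted from the separated molecules, by 1.3 kcal/mol.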